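Which bonds have to be made and broken in `C[C@@H:5]1[CH:6]=[C:8](c2ncco2)[CH2:3][S:1]1(=O)=O>>C/[CH:5]=[CH:6]/[C:8](c1ncco1)=[CH2:3].O=[S:1]=O`? C5-S1 and C3-S1 break, C5-C6 and C8-C3 each rise to a double bond, and C6-C8 drops to a single bond. As drawn, from left to right, this step is a cheletropic loss of sulfur dioxide from a 3-sulfolene to a diene. Now look at the reactant with those labels in mind. What do you have in front of you? You have a five-membered ring of S1, C5, C6, C8 and C3. S1 bears two oxygens and stands between C5 and C3, and both bonds that break start from this one sulfur atom. What sits on C5? It bears a methyl group and a hydrogen, and as drawn it is a stereocentre. C3 is a ring methylene with two hydrogens. C6 bears one hydrogen and is joined by the ring double bond to C8. And C8? It carries an oxazole ring, attached through the ring carbon that stands between the oxazole nitrogen and the oxazole oxygen. None of the atoms of that oxazole ring is labelled, and none of its bonds is on your list of changes. What comes out at the end? One product is the open-chain diene `[CH2:3]=[C:8](/[CH:6]=[CH:5]/C)c1ncco1`, in which C5 bears its methyl group and one hydrogen, with that methyl group trans to C8 across C5-C6, and C3 is a terminal methylene. The other product is sulfur dioxide, `O=[S:1]=O`, which holds S1 and both its oxygens. Geometries from B3LYP-D3(BJ)/def2-SVP; on them electronic energies in the gas phase, barriers from the reactant at its lowest located minimum. This step's barrier reads 18.6 kcal/mol at B3LYP/def2-SVP and 19.3 kcal/mol at B3LYP-D3(BJ)/def2-SVP, a move by +0.7 kcal/mol. That move has a median of 0.0 kcal/mol in its class (477 steps computed alike) and runs from -1.0 kcal/mol to +1.1 kcal/mol in eight of ten: this step lies inside that span. Between B3LYP/def2-SVP and B3LYP-D3(BJ)/def2-SVP the class's median move is small, 0.0 kcal/mol: on a next step of this class computed alike it is the allowance that counts: 1.1 kcal/mol around the barrier at B3LYP/def2-SVP with the median added, as in eight of ten or more of these steps. Held against this step: the sum, 18.6 kcal/mol, lies 0.7 kcal/mol from the barrier at B3LYP-D3(BJ)/def2-SVP, 19.3 kcal/mol: inside the allowance. On the same geometries the more reliable ωB97M-V/def2-TZVP gives this step a barrier of 32.9 kcal/mol.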